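Notes for later: one saddle point, several levels.

Bonds to make and break in `CC[c:9]1o[cH:3][cH:1][cH:7]1.C1COC([CH:8]=[O:2])O1>>CC[C@@:9]12O[C@@H:3]([CH:1]=[CH:7]1)[C@H:8](C1OCCO1)[O:2]2`: C3-C8 forms, C9-O2 forms, and no atom leaves either molecule. On the aldehyde side, C8-O2 drops to a single bond. In the five-membered ring, C3-C1 drops to a single bond, C7-C9 drops to a single bond, and C1-C7 rises to a double bond. Check against the drawing each time I come back to this: C9 carries the ethyl group, C3 carries a hydrogen, and both sit next to the ring oxygen. C8 is the aldehyde carbon, joined to the ring with two oxygens, and O2 is its oxygen. In the product, C3 and C9 are linked three ways: through the old ring oxygen, through C1-C7, and through C8-O2. The step drawn here, read from left to right, is a hetero-Diels-Alder reaction of a diene with a heterodienophile.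

The saddle point and the minima on both sides were optimised at B3LYP-D3(BJ)/def2-SVP, and every other level here is a single point on those geometries. At that saddle point the reacting atoms form a ring of six atoms, and the shape is exo. Open for me: how high is the barrier at each level? How far does each number sit from the one at the geometry's own level? And what is the reaction energy at each?

Unless something else is named, barriers are counted from the separated molecules and given in electronic energy, in the gas phase, at B3LYP-D3(BJ)/def2-SVP. Start with the geometry's own level: the calculation finds a 14.1 kcal/mol barrier in electronic energy above the separated molecules at B3LYP-D3(BJ)/def2-SVP in the gas phase. The single point that keeps the basis set of the optimisation gives a 21.6 kcal/mol barrier in electronic energy above the separated molecules at B3LYP/def2-SVP//B3LYP-D3(BJ)/def2-SVP in the gas phase. Three single points use the other basis set. The first of them gives an 18.1 kcal/mol barrier in electronic energy above the separated molecules at M06-2X/def2-TZVP//B3LYP-D3(BJ)/def2-SVP in the gas phase. The second gives a 16.6 kcal/mol barrier in electronic energy above the separated molecules at ωB97M-V/def2-TZVP//B3LYP-D3(BJ)/def2-SVP in the gas phase, and the third gives a 19.7 kcal/mol barrier in electronic energy above the separated molecules at ωB97X-D/def2-TZVP//B3LYP-D3(BJ)/def2-SVP in the gas phase.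

Now the two ends of the step, in the same order. The geometry's own level has a reaction energy of -1.4 kcal/mol in electronic energy between the separate, relaxed molecules of the two sides at B3LYP-D3(BJ)/def2-SVP in the gas phase. The single point with the same basis set gives a reaction energy of 6.0 kcal/mol in electronic energy between the separate, relaxed molecules of the two sides at B3LYP/def2-SVP//B3LYP-D3(BJ)/def2-SVP in the gas phase. With the other basis set, the calculation has a reaction energy of -3.4 kcal/mol in electronic energy between the separate, relaxed molecules of the two sides at M06-2X/def2-TZVP//B3LYP-D3(BJ)/def2-SVP in the gas phase. Next comes a reaction energy of -5.3 kcal/mol in electronic energy between the separate, relaxed molecules of the two sides at ωB97M-V/def2-TZVP//B3LYP-D3(BJ)/def2-SVP in the gas phase. The remaining single point gives a reaction energy of -0.7 kcal/mol in electronic energy between the separate, relaxed molecules of the two sides at ωB97X-D/def2-TZVP//B3LYP-D3(BJ)/def2-SVP in the gas phase.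

Back to the barriers, each single point now set against the geometry's own level, in the same order as before. With the same basis set, from B3LYP-D3(BJ)/def2-SVP to B3LYP/def2-SVP//B3LYP-D3(BJ)/def2-SVP the barrier, counted from the separated molecules, rises by 7.5 kcal/mol; both barriers are in electronic energy in the gas phase. For the first of the three with the other basis set, from B3LYP-D3(BJ)/def2-SVP to M06-2X/def2-TZVP//B3LYP-D3(BJ)/def2-SVP the barrier, counted from the separated molecules, rises by 4.0 kcal/mol; both barriers are in electronic energy in the gas phase. For the second, from B3LYP-D3(BJ)/def2-SVP to ωB97M-V/def2-TZVP//B3LYP-D3(BJ)/def2-SVP the barrier, counted from the separated molecules, rises by 2.5 kcal/mol; both barriers are in electronic energy in the gas phase. And for the third, from B3LYP-D3(BJ)/def2-SVP to ωB97X-D/def2-TZVP//B3LYP-D3(BJ)/def2-SVP the barrier, counted from the separated molecules, rises by 5.6 kcal/mol; both barriers are in electronic energy in the gas phase.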